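`C=C[C:4]#[N+:7][O-:1].C[C:6](C)=[N:3]CC#N>>C=C[C:4]1=[N:7][O:1][C:6](C)(C)[N:3]1CC#N`

`C[C:4]#[N+:7][O-:1].C[C:6](C)=[N:3]CC#N>>C[C:4]1=[N:7][O:1][C:6](C)(C)[N:3]1CC#N`

One class holds both reactions shown: taken from left to right as drawn, either one is a 1,3-dipolar cycloaddition of a nitrile oxide to an imine.

The single change between the two reactions is the group on C4: the vinyl member bears a vinyl group there, the methyl member a methyl group. In each member the left-hand side holds two separate molecules. One is the nitrile oxide, in which C4 is triply bonded to N7 and N7 is bonded to O1, with a formal positive charge on N7 and a formal negative charge on O1. The other is the imine, with a double bond between N3 and C6. The right-hand side holds one molecule, with a five-membered ring of C4, N7, O1, C6 and N3. In both members two bonds are new on the right-hand side: C4-N3 forms and O1-C6 forms. C4-N7, a triple bond on the left-hand side, is a double bond on the right-hand side, and N3-C6 drops to a single bond. The formal charges on N7 and O1 are gone, and no pair of bonded atoms is parted. On both sides the changed group stands directly on C4, an atom whose bonds change: on the left-hand side it is bonded to the carbon of the triple bond, on the right-hand side to the ring carbon that carries the new C4-N3 bond.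

Right-hand side less left-hand side, taken between the separate, relaxed molecules of the two sides: that is either member's reaction energy; what is compared throughout is the electronic reaction energy at B3LYP-D3(BJ)/def2-SVP; lower means further towards the negative; at 1.0 kcal/mol or less apart, two reaction energies are too close to call; in the solvent model no structure is relaxed again: reactants and products stand as optimised in the gas phase. In the gas phase, -39.4 kcal/mol is computed as the reaction energy of the vinyl member, -41.5 kcal/mol as that of the methyl member, so that the methyl member lies 2.1 kcal/mol lower. In a conductor-like polarizable continuum model of acetonitrile the vinyl member shows a reaction energy of -38.3 kcal/mol, the methyl member one of -41.0 kcal/mol, so that the methyl member lies 2.7 kcal/mol lower. Subtracting the vinyl member's reaction energy from the methyl member's gives the energy of a formal exchange: the methyl member's reaction forwards, the vinyl member's backwards. The vinyl member's reaction energy shifts by +1.1 kcal/mol between the gas phase and the conductor-like model of acetonitrile; the methyl member's shifts by +0.5 kcal/mol; the difference between the two changes by 0.6 kcal/mol, from -2.1 kcal/mol to -2.7 kcal/mol. The count for this class covers 79 pairs built from 66 reactions: a reaction energy shifts by 0.7 kcal/mol in the median, a difference by 0.8 kcal/mol (sizes only); eight in ten differences change by 1.4 kcal/mol at most; of 66 pairs with a lower member in the gas phase, that member is still the lower in the conductor-like model of acetonitrile in 65, the other one in none, and the call is too close in 1; this pair is part of that count. For one more pair from the class, the difference in the gas phase serves as the estimate in the conductor-like model of acetonitrile, to within 1.4 kcal/mol eight times out of ten; the ranking is kept in 65 of 66 ranked pairs; in this class one reaction energy alone shifts no more than a difference changes: 0.7 kcal/mol against 0.8 kcal/mol in the median; the 1.4 kcal/mol reflects how the differences scatter, not how accurate the continuum model is. Carried over unchanged, this pair's difference would be off by 0.6 kcal/mol, within the 1.4 kcal/mol allowed; the methyl member stays the lower member, in the gas phase and in the conductor-like model of acetonitrile.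

How often such an estimate holds was counted on some computed cases of the class; for further cases it may hold less often.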